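The path opens at its reactant end, where no bond has yet started to change. The step as drawn is `N#Cc1cccc([C:7]2=[C:2](C(F)(F)F)[CH2:1][N:9]=[N:4][CH2:8]2)c1>>N#Cc1cccc([C:7]([C:2](C(F)(F)F)=[CH2:1])=[CH2:8])c1.[N:9]#[N:4]`. As drawn, from left to right, this step is a retro-Diels-Alder loss of dinitrogen from a 3,6-dihydropyridazine to a diene. The reactant `N#Cc1cccc([C:7]2=[C:2](C(F)(F)F)[CH2:1][N:9]=[N:4][CH2:8]2)c1` holds one six-membered ring built from C1, C2, C7, C8, N4 and N9, with a separate aromatic ring attached to it. Going round the six-membered ring, C7 carries a double bond to C2, C2 is joined to the methylene carbon C1, and C1 is joined to N9. N9 carries a double bond to N4, N4 is joined to the methylene carbon C8, and C8 is bonded back to C7. The two nitrogens thus stand between the two methylene carbons, and each nitrogen bears only its ring neighbours. C1 and C8 each carry two hydrogens and no other group. The substituents sit on the two carbons of the ring double bond: C2 bears a trifluoromethyl group, and C7 bears a phenyl ring with a cyano group meta to the point of attachment. So C1 has the carbon with the trifluoromethyl group as its neighbour, and C8 has the carbon with the aryl ring as its neighbour. Two bonds break in this step, C1-N9 and C8-N4, and no new bond forms between atoms that were unbonded. The other changes lie between atoms already bonded to each other. C1-C2 rises to a double bond, C7-C8 rises to a double bond, and C2-C7 drops to a single bond. N4-N9 rises to a triple bond. One ring molecule thus gives two products. N4 and N9 leave as dinitrogen, `[N:9]#[N:4]`, and the four carbons C1, C2, C7 and C8 remain as an open chain, the diene `[CH2:8]=[C:7]([C:2](=[CH2:1])C(F)(F)F)c1cccc(C#N)c1`. In that chain C8 is double-bonded to C7, C7 is single-bonded to C2, and C2 is double-bonded to C1. The trifluoromethyl group stays on C2 and the aryl ring stays on C7, so each inner carbon of the diene bears one substituent and each end is a methylene group. No bond within the aryl ring, the cyano group or the trifluoromethyl group changes as drawn. A bond's progress is the share made of its change in Wiberg bond order from end to end of the path; the energies, electronic, in the gas phase, at B3LYP-D3(BJ)/def2-SVP, count from the minimum at the reactant end of the path. This step's barrier is 10.3 kcal/mol and its reaction energy -31.8 kcal/mol. The saddle point has C1-N9 at 1.83 Å (bond order 0.57) and C8-N4 at 1.84 Å (bond order 0.58). There the two breaking bonds have come 40% of their way on the mean; in its class, 274 steps computed alike, the median is 38% and eight of ten lie between 35% and 41%: this step lies at the upper edge of that span, within a point of its end. Cut in two at their median reaction energy, -31.5 kcal/mol, these steps stand so: the more downhill half has its saddle points at a median of 38%, the other half at 39%: within a point of each other: in this class the two halves do not part; this step is of the more downhill half. Over 87 classes computed alike the classes' saddle points lie at a median of 27% in the most downhill third of the classes, by their median reaction energies (-107.9 kcal/mol to -31.5 kcal/mol), of 39% in the middle third and of 51% in the third at the uphill end (-9.5 kcal/mol to +39.7 kcal/mol); this step's class, at -31.5 kcal/mol, stands in the first third; for related steps textbooks know this direction, the more downhill the earlier the saddle point, as the Hammond postulate. On a next step of this step's class allow for 3 points to either side of the class's median: eight of ten or more of its steps lie within that. With the geometries unchanged, a better level, ωB97M-V/def2-TZVP, gives this step a reaction energy of -37.5 kcal/mol. At ωB97M-V/def2-TZVP the median reaction energy for this step's class would be about -36 kcal/mol in place of -31.5 kcal/mol.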